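What does the step `O=c1o[cH:8][cH:1][c:5](-c2ccccc2)[cH:4]1.FC(F)(F)[C:7]#[CH:9]>>O=C1O[C@H:8]2[CH:1]=[C:5](c3ccccc3)[C@@H:4]1[CH:9]=[C:7]2C(F)(F)F` make of its two molecules, bond by bond?

As drawn, from left to right, this step is a Diels-Alder reaction of a 2-pyrone with an alkyne.

C8, one reacting end of the pyrone, carries one hydrogen and is bonded to the ring oxygen. C4, the other reacting end, carries one hydrogen and is bonded to the carbonyl carbon, and its neighbour C5 bears the phenyl group. C1 carries one hydrogen and stands between C5 and C8. The pyrone `O=c1cc(-c2ccccc2)cco1` is a six-membered ring that holds one oxygen atom, with the carbonyl carbon beside it. The alkyne `[CH:9]#[C:7]C(F)(F)F` has its triple bond between C7 and C9: C7 bears the trifluoromethyl group, and C9 is the terminal carbon with one hydrogen.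

In the product `O=C1O[C@H:8]2[CH:1]=[C:5](c3ccccc3)[C@@H:4]1[CH:9]=[C:7]2C(F)(F)F`, two bonds are new: C4-C9 forms and C8-C7 forms. No bond between two atoms is gone. C4-C5 drops to a single bond, C1-C8 drops to a single bond, and C5-C1 rises to a double bond. C9-C7, a triple bond in the alkyne, is a double bond in the product. The product is bicyclic, with C4 and C8 as bridgeheads, each carrying one hydrogen and each drawn as a stereocentre. Three two-atom bridges link them: C5 and C1, C9 and C7, and the carbonyl carbon with the ring oxygen.

One set of geometries, optimised at B3LYP-D3(BJ)/def2-SVP, serves both levels; by reaction energy is meant the difference between the separate, relaxed molecules of the two sides; the comparison is of electronic energies in the gas phase. This step's reaction energy reads -45.3 kcal/mol at B3LYP-D3(BJ)/def2-SVP and -46.6 kcal/mol at ωB97M-V/def2-TZVP: a shift of -1.3 kcal/mol. Among the 389 steps counted for this class, the same change of level shifts the reaction energy by -2.1 kcal/mol in the median, by -3.2 kcal/mol to -1.2 kcal/mol in eight of ten; among those counted, this step lies inside that span. For a further step in this class, the class's rule gives its reaction energy at ωB97M-V/def2-TZVP as the one at B3LYP-D3(BJ)/def2-SVP less 2.1 kcal/mol; the margin is 1.1 kcal/mol, that span's farthest reach from its median; what the margin covers is the shift's spread among the counted steps, not the error of either level. For this step the rule yields -45.3 kcal/mol less 2.1 kcal/mol, that is -47.4 kcal/mol; the value computed at ωB97M-V/def2-TZVP is -46.6 kcal/mol, 0.8 kcal/mol away, inside the margin.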